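Which groups sit on or next to the reacting atoms? In `Cc1co[cH:1][n:3]1>>Cc1c[o+][c-:1][nH:3]1`, C1 bears the hydrogen H1 and stands between the ring oxygen and N3, and N3 stands next to the ring carbon that carries the methyl group. In this step, as in every member of its class, a hydrogen-nitrogen bond forms and a carbon-hydrogen bond breaks; the members are steps that start from one molecule, all from two public data sets and recomputed here. Membership goes by the changing bonds and by which of them share an atom, not by what else the molecule bears; the largest member has 9 non-hydrogen atoms.

What is the reactant? The molecule `Cc1co[cH:1][n:3]1` is an oxazole with one methyl group: a five-membered ring of three carbons, one oxygen and one nitrogen. Of the three ring carbons, one is C1, one carries the methyl group, and the third bears a hydrogen and is bonded to the ring oxygen. N3 has two ring neighbours and bears no hydrogen.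

Which bonds change, and between which atoms? Only H1 changes its partner: C1-H1 breaks and N3-H1 forms. C1 and N3 are bonded to each other in the ring, so the hydrogen passes from one ring atom to its direct neighbour.

What is new in the product? In `Cc1c[o+][c-:1][nH:3]1`, N3 bears the former H1. C1 is bonded only to the ring oxygen and N3, bears no hydrogen and is drawn with a formal negative charge. The ring oxygen is drawn with a formal positive charge, and the two formal charges stand on neighbouring ring atoms.

Both barriers count from the minimum at the reactant end of the path, at B3LYP-D3(BJ)/def2-SVP, with geometries and harmonic frequencies of that level, as an ideal gas at 298.15 K and 1 atm; in this class one molecule passes through the saddle point. A Gibbs free energy of activation adds to the electronic barrier the changes in zero-point energy, thermal enthalpy and, times minus the temperature, entropy. The electronic barrier of this step, 75.6 kcal/mol, becomes 71.5 kcal/mol in free energy: the correction amounts to -4.1 kcal/mol. The entropy term alone comes to -0.1 kcal/mol: a single molecule keeps its translation and nearly all its rotation on the way to the saddle point. 197 steps counted for the class: a median correction of -3.7 kcal/mol, four in five between -4.4 kcal/mol and -3.0 kcal/mol; this step's correction lies inside that range. An estimate for a further step of the class: its electronic barrier with 3.7 kcal/mol taken off, give or take 0.7 kcal/mol; at least four counted steps in five bear that out. What the median correction gives here, 71.9 kcal/mol, misses the computed 71.5 kcal/mol by 0.4 kcal/mol: inside the margin.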